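The forecaster had the drawn structures, the bonds that change, the level and the medium in view, and it saw no number of the calculation. The reaction as drawn is `C/[C:7]([OH:6])=[CH:4]/[NH:10][NH:3]N>>C/[C:7]([O-:6])=[CH:4]/[NH:10][N:3]=[NH2+].[H][H]`. On the left, C7 bears a methyl group and the hydroxyl oxygen O6, and O6 holds H6. C7 is double-bonded to C4, C4 is joined to N10, N10 is joined to N3, and N3 bears H3 and a terminal amino group. On the right, H6 and H3 stand as dihydrogen, O6 carries a negative formal charge and the terminal nitrogen carries a positive one. N3-H3 and O6-H6 break, and H6-H3 forms. At the transition state the reacting atoms form a ring of seven atoms.

The forecaster pictured one concerted event in which H6 and H3 would leave together and meet. It reasoned that the electrons left behind would be taken up along the chain. The forecaster judged that the organic product would carry separated charges with nothing around it to stabilize them. It concluded that the step would be strongly uphill. The forecaster reasoned that a strongly uphill step should have a transition state that resembles the products, and that this would be a late transition state. Both hydrogens would then be largely detached from their heavy atoms. H6-H3 was expected to be close to a bond at the transition state, and N3-H3 was expected to be strongly stretched. The forecaster argued that the seven-atom cyclic arrangement and the high-energy product would both weigh on the barrier.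

The energies need their convention: barriers are counted from the minimum at the reactant end of the path; unless something else is named they are given in electronic energy, in the gas phase, at ωB97M-V/def2-TZVP//B3LYP-D3(BJ)/def2-SVP. Across the step the calculation has a reaction energy of 33.1 kcal/mol in electronic energy between the minima at the two ends of the path at ωB97M-V/def2-TZVP//B3LYP-D3(BJ)/def2-SVP in the gas phase. The climb to the saddle point comes out as a 70.7 kcal/mol barrier in electronic energy above the minimum at the reactant end of the path at ωB97M-V/def2-TZVP//B3LYP-D3(BJ)/def2-SVP in the gas phase. The blind forecast of 58.0 kcal/mol for the barrier in electronic energy above the minimum at the reactant end of the path at ωB97M-V/def2-TZVP//B3LYP-D3(BJ)/def2-SVP in the gas phase lies 12.7 kcal/mol under the calculated value. The path runs in one stage.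

The geometry of the saddle point comes next, starting with the two hydrogens that meet. The optimised structure has an H6-H3 distance of 0.99 Å at the transition state, on the way to an H6-H3 distance of 0.76 Å at the product end of the path. The blind forecast of 1.00 Å for H6-H3 at the transition state is 0.01 Å longer than the calculated value and counts as a hit. On the nitrogen side, the path begins with an N3-H3 distance of 1.02 Å at the reactant end of the path and arrives at an N3-H3 distance of 1.76 Å at the transition state. The forecast of 1.40 Å for N3-H3 is 0.36 Å shorter than the calculated value. The oxygen side begins with an O6-H6 distance of 0.98 Å at the reactant end of the path and arrives at an O6-H6 distance of 1.22 Å at the transition state.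

The electrons need a convention of their own: charges are IAO charges and bond orders are Wiberg bond orders in the IAO basis, at B3LYP-D3(BJ)/def2-SVP. The three bonds at the hydrogens carry a bond order of 0.45 for H6-H3 at the transition state, a bond order of 0.27 for N3-H3 and a bond order of 0.44 for O6-H6. The oxygen end of the chain shows a bond order of 1.30 for C7-O6 and a bond order of 1.53 for C7-C4. The nitrogen end shows a bond order of 1.07 for N10-C4 and a bond order of 1.37 for N3-N10.

The charges are read from the reactant end to the saddle point. The departing hydrogen on nitrogen goes from H3 with a charge of 0.23 e at the reactant end of the path to H3 with a charge of -0.19 e at the transition state. The departing hydrogen on oxygen goes from H6 with a charge of 0.34 e at the reactant end of the path to H6 with a charge of 0.20 e at the transition state. The nitrogen that gives up its hydrogen goes from N3 with a charge of -0.22 e at the reactant end of the path to N3 with a charge of -0.01 e at the transition state. The oxygen goes from O6 with a charge of -0.48 e at the reactant end of the path to O6 with a charge of -0.47 e at the transition state.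

How far has each bond come at the saddle point? H6-H3 stands at 45% of its change in bond order, and O6-H6 stands at 45% of its change in bond order. N3-H3 stands at 70% of its change in bond order. N3-H3 is further along than H6-H3 at the transition state, and H6-H3 and O6-H6 are about equally far along at the transition state. On average the three forming and breaking bonds stand at 54% of their change in bond order at the transition state, with a synchronicity of 0.84 at the transition state. The blind forecast that the transition state would be late does not hold: this is a central transition state.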